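I start with what is drawn. The reactant is `C[C@@:7](O)([N:4](O)O)[CH2:5][OH:8]`. C7 carries a methyl group, a hydroxyl group, the nitrogen N4 and the neighbouring carbon C5. N4 itself bears two hydroxyl groups. C5 is a methylene carbon, and its only heteroatom is the hydroxyl oxygen O8. The product is `C[C:7](O)([OH:8])[CH2:5][N:4](O)O`. Now O8 sits on C7, next to the hydroxyl group that was already there, and N4 sits on C5.

I list the bookkeeping. C7-N4 breaks. C5-O8 breaks. C5-N4 forms. C7-O8 forms. Two bonds break and two form, and the two groups trade places across the link between C5 and C7. The reacting atoms C7, N4, C5 and O8 make a ring of four atoms at the transition state. I see no second molecule in the drawing, so the exchange has to happen within this one molecule.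

What would one say from the structures alone? The forecaster reasoned that C7-N4 is weak, because the nitrogen carries two hydroxyl groups. It reasoned that the remaining hydroxyl oxygen on C7 would steady a positive charge left there. O8 was expected to reach across and bridge to C7 while the nitrogen departs. The forecaster thought that only then would C5-O8 let go and N4 settle on C5. So C7-O8 should change before C5-N4, and the path should run in two stages through one saddle point. The forecaster judged neither side of the reaction to be clearly the more stable, so it expected a central transition state. The forecaster argued that an unassisted double shift of this kind should be costly, and it guessed its barrier on that ground.

Now I walk the path. I need conventions before any number. For the energies, barriers are counted from the minimum at the reactant end of the path; unless something else is named they are given in electronic energy, in the gas phase, at B3LYP-D3(BJ)/def2-SVP. For the bonds, by bond order is meant the Wiberg bond order in the IAO basis, by charge the IAO charge.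

I begin at the reactant end and look at all four contacts of the ring. In the calculation, 1% into the stretch of the path in which the bonds change, the electronic energy at B3LYP-D3(BJ)/def2-SVP in the gas phase stands at 21.8 kcal/mol above the minimum at the reactant end of the path; C5-N4 is 2.42 Å long (bond order 0.01), C7-O8 is 2.48 Å long (0.04), C5-O8 is 1.41 Å long (0.98), C7-N4 is 1.79 Å long (0.76).

Where is the top? The transition state comes at 64% of the stretch of the path in which the bonds change. The climb to it comes out as a barrier of 75.8 kcal/mol in electronic energy above the minimum at the reactant end of the path at B3LYP-D3(BJ)/def2-SVP in the gas phase. Beside it stands the second level, with a barrier of 81.4 kcal/mol in electronic energy above the minimum at the reactant end of the path at ωB97M-V/def2-TZVP//B3LYP-D3(BJ)/def2-SVP in the gas phase. On the height: the blind forecast of 55.0 kcal/mol for the barrier in electronic energy above the minimum at the reactant end of the path at B3LYP-D3(BJ)/def2-SVP in the gas phase lies 20.8 kcal/mol under the calculated value. As for where the saddle point sits among the bond changes, the blind forecast that the transition state would be central holds: judged by how far the bond changes have come, the transition state is central.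

Next I want the sequence. I ask about the bond to nitrogen at C7. Along the path C7-N4 changes before C7-O8, and along the path C5-N4 lags behind C7-N4.

I move past the top and check the two new contacts and what remains of the old ones. The computed path shows that 74% into the stretch of the path in which the bonds change, the electronic energy at B3LYP-D3(BJ)/def2-SVP in the gas phase stands at 68.5 kcal/mol above the minimum at the reactant end of the path; C5-N4 is 2.02 Å long (bond order 0.54), C7-O8 is 1.89 Å long (0.50), C5-O8 is 1.91 Å long (0.31), C7-N4 is 2.65 Å long (0.02).

Which of the two new bonds comes along when? The blind forecast that C7-O8 would change before C5-N4 along the path does not hold: along the path C5-N4 and C7-O8 change together.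

One question is left, the number of stages. The forecast that the path would run in two stages does not hold: the path has a single stage.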